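What has to change in `C=[CH:6][CH:2](C)[C:3](N)=[O:1]` to give `C=[CH:6][O:1]/[C:3](N)=[CH:2]\C`? Reading the two drawings side by side, C6-O1 forms and C2-C6 breaks. In the same step C2-C3 rises to a double bond, and C3-O1 drops to a single bond. The vinyl carbon C6 leaves carbon C2 and arrives on the amide oxygen O1, while C3, which carries the amino group, stays bonded to both C2 and O1 throughout. The whole change reads `C=[CH:6][CH:2](C)[C:3](N)=[O:1]>>C=[CH:6][O:1]/[C:3](N)=[CH:2]\C`. At the saddle point the reacting atoms form a ring of four atoms: O1, C3, C2 and C6.

A sceptic asks at once where the geometries come from. The saddle point and the minima on both sides of it were optimised at B3LYP-D3(BJ)/def2-SVP in the gas phase; every other level named below is a single point on those structures. That leaves open questions. How high is the barrier of this migration? By how much does the number differ when the energy is taken at another level? And what has to be fixed before any such number can be read at all? The convention comes before the numbers: barriers are counted from the minimum at the reactant end of the path; unless something else is named they are given in electronic energy, in the gas phase, at B3LYP-D3(BJ)/def2-SVP.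

Take the shifts one level at a time, starting from the level of the geometries. What does the M06-2X single point do to the barrier? As the calculation has it, going from B3LYP-D3(BJ)/def2-SVP to M06-2X/def2-TZVP//B3LYP-D3(BJ)/def2-SVP, in electronic energy in the gas phase, raises the barrier, counted from the minimum at the reactant end of the path, by 1.4 kcal/mol. And the other single point, what does it do? For that level, going from B3LYP-D3(BJ)/def2-SVP to ωB97M-V/def2-TZVP//B3LYP-D3(BJ)/def2-SVP, in electronic energy in the gas phase, moves the barrier, counted from the minimum at the reactant end of the path, by 0.8 kcal/mol, which counts as about the same.

A shift is only a difference, and a careful reader wants the heights themselves, in the same order of levels. Computed for this migration, keeping the structures of the saddle point and of the minima on both sides as B3LYP-D3(BJ)/def2-SVP gave them, the barrier in electronic energy above the minimum at the reactant end of the path in the gas phase is 82.3 kcal/mol at B3LYP-D3(BJ)/def2-SVP, 83.7 kcal/mol at M06-2X/def2-TZVP and 83.1 kcal/mol at ωB97M-V/def2-TZVP.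

One question remains: where does the product end of the path lie against the reactant end? At the level of the geometries the calculation finds a 30.1 kcal/mol reaction energy in electronic energy between the minima at the two ends of the path at B3LYP-D3(BJ)/def2-SVP in the gas phase. The next single point yields a 28.7 kcal/mol reaction energy in electronic energy between the minima at the two ends of the path at M06-2X/def2-TZVP//B3LYP-D3(BJ)/def2-SVP in the gas phase. The remaining single point comes out with a 31.2 kcal/mol reaction energy in electronic energy between the minima at the two ends of the path at ωB97M-V/def2-TZVP//B3LYP-D3(BJ)/def2-SVP in the gas phase.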